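`c1cncc([C:2]([CH2:9][CH2:7][CH:8]=[CH2:1])=[CH2:4])c1`

Six carbon atoms make up the ring in which everything happens here: C1, C4, C2, C9, C7 and C8. At the transition state they stand as a chair. The labelled reaction is `c1cncc([C:2]([CH2:9][CH2:7][CH:8]=[CH2:1])=[CH2:4])c1>>c1cncc([C:2](=[CH2:9])[CH2:4][CH2:1][CH:8]=[CH2:7])c1`.

What can be read off the drawing alone? In the reactant `c1cncc([C:2]([CH2:9][CH2:7][CH:8]=[CH2:1])=[CH2:4])c1` the pyridyl ring sits on C2. C2 carries a double bond to the methylene carbon C4 and a single bond to C9. From C9 the chain runs through C7 to C8, and C8 carries a double bond to the terminal carbon C1. In the product `c1cncc([C:2](=[CH2:9])[CH2:4][CH2:1][CH:8]=[CH2:7])c1` the chain is attached through C4. C1-C4 forms. C7-C9 breaks. C8-C7 rises to a double bond, and so does C9-C2. C1-C8 drops to a single bond, and so does C2-C4. Written without labels, the product is `C=CCCC(=C)c1cccnc1`, the same string as the reactant, so the molecule rearranges into itself with its carbon atoms exchanged.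

The drawing leaves several things open. How high is the climb? Where on the path does the transition state lie? Do C1-C4 and C7-C9 change in step, or one after the other?

A sceptic first wants the conventions fixed. For the energies, unless something else is named, an energy here is an electronic energy at B3LYP-D3(BJ)/def2-SVP in the gas phase, and a barrier is counted from the minimum at the reactant end of the path. For the bonds, by bond order is meant the Wiberg bond order in the IAO basis.

Now to the reactant end of the path. What needs to be known there is how distant C1 still is from C4, and what state the bond C7-C9 is in. 2% into the stretch of the path in which the bonds change, the electronic energy at B3LYP-D3(BJ)/def2-SVP in the gas phase stands at 10.5 kcal/mol above the minimum at the reactant end of the path; C1-C4 is 2.59 Å long (bond order 0.06), C7-C9 is 1.58 Å long (0.95).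

The next thing to look at is the product side of the summit, with the same two bonds under watch. 74% into that stretch the energy stands at 21.8 kcal/mol; C1-C4 is 1.64 Å long (bond order 0.88), C7-C9 is 2.19 Å long (0.24).

Where does the summit itself stand between these two places? In the calculation, the transition state lies at 51% of the stretch of the path in which the bonds change.

How high is it? The computed path passes over a 30.0 kcal/mol barrier in electronic energy above the minimum at the reactant end of the path at B3LYP-D3(BJ)/def2-SVP in the gas phase. One method alone is a thin basis for a height, and a second one on the same geometry yields a 36.6 kcal/mol barrier in electronic energy above the minimum at the reactant end of the path at ωB97M-V/def2-TZVP//B3LYP-D3(BJ)/def2-SVP in the gas phase.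

That leaves the question of sequence for the two sigma bonds. Each has a midpoint of its own change on the path. C1-C4 reaches half of its change at 41% of the stretch of the path in which the bonds change, and C7-C9 reaches half of its change at 60% of that stretch. On the matter of sequence, along the path C7-C9 lags behind C1-C4.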